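Which bonds change in this step, and how high is its barrier?

Start with the groups at the reacting atoms in `C/C(C(F)F)=[C:2]1/[CH2:8][C:9](=O)[O:4]1>>CC(C(F)F)=[C:2]=[CH2:8].O=[C:9]=[O:4]`: C2 bears a double bond to a carbon that carries a methyl group and a difluoromethyl group, C8 is a methylene carbon, and C9 bears a carbonyl oxygen. The step drawn here, read from left to right, is a loss of carbon dioxide from a 4-alkylidene beta-lactone to an allene.

The lactone ring of the reactant has four members. C8 links C2 to C9, and O4, the ring oxygen, links C9 back to C2. The bonds C8-C9 and O4-C2 break, which opens the ring at two places and leaves two molecules. C8-C2 rises to a double bond, making C2 the central carbon of the allene and C8 its methylene end. C9-O4 rises to a double bond as well, and C9, O4 and the carbonyl oxygen make up the carbon dioxide.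

No structure was relaxed in a solvent model: each such model acts on the gas-phase geometries as they are; one level serves throughout, B3LYP-D3(BJ)/def2-SVP, and the energies are electronic; each barrier stands above the reactant at its lowest located minimum. This step's barrier stands at 49.6 kcal/mol in the gas phase and at 48.3 kcal/mol in a conductor-like polarizable continuum model of toluene, and the shift is -1.3 kcal/mol. Taking the 60 counted steps of the class together, the median of the shifts is -1.1 kcal/mol, and -1.9 kcal/mol to -0.2 kcal/mol is the span of eight in ten; this step belongs to those counted and lies within that span. As for a further step of this class, to get the barrier in the conductor-like model of toluene, take 1.1 kcal/mol off the one in the gas phase; the margin on that is 0.9 kcal/mol, the span's greatest distance from the median; that margin is on the change of medium alone; with 0.9 kcal/mol of margin on 1.1 kcal/mol, eight cases of ten share the sign of the shift, while its size runs from -1.9 kcal/mol to -0.2 kcal/mol. Carried out on this step, the rule gives 49.6 kcal/mol less 1.1 kcal/mol, that is 48.5 kcal/mol; the calculation in the conductor-like model of toluene gives 48.3 kcal/mol, a distance of 0.2 kcal/mol, inside the margin; without the 1.1 kcal/mol of the rule the gap is 1.3 kcal/mol.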